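`Fc1cccc(/[CH:3]=[S+:8]/[O-:2])c1.CS[CH:4]=[CH2:6]`

C3-C6 and O2-C4 are the two bonds to be made, and the drawing has to prove it: `Fc1cccc(/[CH:3]=[S+:8]/[O-:2])c1.CS[CH:4]=[CH2:6]>>CS[C@H:4]1[O:2][S:8][C@H:3](c2cccc(F)c2)[CH2:6]1`. As drawn, from left to right, this step is a 1,3-dipolar cycloaddition of a sulfine (a thiocarbonyl oxide) to an alkene. Now read the atoms themselves. In `[O-:2]/[S+:8]=[CH:3]/c1cccc(F)c1`, C3 carries the fluorophenyl group and a double bond to S8, S8 carries O2, the formal positive charge stands on S8 and the negative one on O2. In `[CH2:6]=[CH:4]SC`, C4 carries the methylthio group and C6 is the methylene end of the double bond. Broken outright in the drawing: none. C3-S8 drops to a single bond, and C6-C4 drops to a single bond. In `CS[C@@H:4]1[CH2:6][C@@H:3](c2cccc(F)c2)[S:8][O:2]1` a ring of five atoms stands: O2, S8, C3, C6 and C4, in that order around it, with the fluorophenyl group on C3 and the methylthio group on C4. The labels fix which end of the alkene goes where: C6 joins C3, and C4 joins O2, which stays on S8. C6 therefore ends up between C3 and C4 as a ring methylene. The drawing settles these connections alone. Follow the path from the reactant end, and accept only what the calculation shows.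

Terms before any claim: energies are given in electronic energy at B3LYP-D3(BJ)/def2-SVP in the gas phase, unless something else is named, and a barrier is counted from the complex of the two partners. This step's numbers are for its exo transition state. For the bonds, charges are IAO charges and bond orders are Wiberg bond orders in the IAO basis.

Where does the transition state lie? The transition state comes at 39% of the stretch of the path in which the bonds change. Is that point early or late, and by what measure? Judged by how far the bond changes have come, the transition state is early. Look at C3-C6 and O2-C4 at the transition state: at 39% of the stretch of the path in which the bonds change the electronic energy at B3LYP-D3(BJ)/def2-SVP in the gas phase is 13.3 kcal/mol above the complex of the two partners, with C3-C6 at 2.05 Å (bond order 0.48), O2-C4 at 2.41 Å (0.23). How high is the barrier to that point? The calculation gives a barrier in electronic energy above the complex of the two partners at B3LYP-D3(BJ)/def2-SVP in the gas phase that comes to 13.3 kcal/mol. Beside it stands a barrier in electronic energy above the complex of the two partners at ωB97M-V/def2-TZVP//B3LYP-D3(BJ)/def2-SVP in the gas phase that comes to 18.8 kcal/mol.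

Which of C3-C6 and O2-C4 has come further at the transition state? At the transition state, O2-C4 is less advanced than C3-C6. Is that a snapshot only, or do the two bonds change one after the other along the whole path? Along the path O2-C4 lags behind C3-C6. What backs that claim? C3-C6 reaches half of its change at 40% of the stretch of the path in which the bonds change, and O2-C4 reaches half of its change at 66% of that stretch. The path runs in one stage.

Test C3-C6 and O2-C4 once more: at 99% of the stretch of the path in which the bonds change the electronic energy at B3LYP-D3(BJ)/def2-SVP in the gas phase is 24.2 kcal/mol below the complex of the two partners, with C3-C6 at 1.54 Å (bond order 0.98), O2-C4 at 1.56 Å (0.87). At 99% of that stretch the path is not yet at its end: the energy there lies 8.6 kcal/mol above the minimum at the product end of the path. For the step, the calculation finds a reaction energy in electronic energy between the minima at the two ends of the path at B3LYP-D3(BJ)/def2-SVP in the gas phase that comes to -32.8 kcal/mol.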